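Here is the reaction as drawn, with its labels: `c1ccc([C:3](/[CH:4]=[CH:7]/COC[CH:2]=[CH2:5])=[CH2:6])nc1>>c1ccc([C:3]2=[CH:4][C@H:7]3COC[C@@H:2]3[CH2:5][CH2:6]2)nc1`. As drawn, from left to right, this step is an intramolecular Diels-Alder reaction.

Which bonds have to be made and broken? You make two new bonds, C7-C2 and C6-C5. Nothing is broken outright, and no atom leaves the molecule. What gives way is double-bond character: C7-C4 drops to a single bond, C3-C6 drops to a single bond, C2-C5 drops to a single bond, and C4-C3 rises to a double bond.

Where do these atoms sit in the reactant? Take the four-carbon stretch C6, C3, C4, C7: this is the diene. C6 is a terminal methylene end, and C7, at the other end, bears one hydrogen. C4 also bears one hydrogen, and C3 carries the pyridine ring, attached through the ring carbon next to the nitrogen. What else does C7 hold? A methylene group, then an oxygen, then a second methylene group, and then C2. So a tether of three atoms links C7 to C2. C2 bears one hydrogen and is doubly bonded to C5, a terminal methylene end. That pair is the diene's partner, and one chain holds all six reacting carbons.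

And the product? A new six-membered carbocycle runs through C3, C4, C7, C2, C5 and C6, with its one double bond at C4-C3 and the pyridine ring still on C3. The tether closes a second ring of five atoms, with the oxygen in it, and this ring shares C7-C2 with the carbocycle. C7 and C2 are now stereocentres, each bearing one hydrogen, and C5 and C6 are methylene groups joined to each other.

Counted from the reactant at its lowest located minimum; in this class one molecule passes through the saddle point; all at B3LYP-D3(BJ)/def2-SVP in the gas phase, the geometries and harmonic frequencies too. Added here is the change in zero-point energy, the energy that a molecule's vibrations keep even at absolute zero. 18.4 kcal/mol in electronic energy, 19.0 kcal/mol with zero-point energy: a correction of +0.6 kcal/mol. In the 338 reactions counted for this class the median correction is +0.8 kcal/mol, four in five from +0.4 kcal/mol to +1.1 kcal/mol. Among these reactions a correction of +0.8 kcal/mol brought the electronic barrier to the one with zero-point energy, within a margin of 0.4 kcal/mol, in at least four cases in five. This reaction's own sum, 19.2 kcal/mol, misses the computed 19.0 kcal/mol by 0.2 kcal/mol: inside the margin.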